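How high is the barrier in `C[N+:4](=[CH2:2])[CH2-:9].c1coc(C[C:5]#[CH:8])n1>>C[N:4]1[CH2:2][CH:8]=[C:5](Cc2ncco2)[CH2:9]1`, and what does its transition state look like?

On seeing the structures, the forecaster thought that the molecule left of the arrow should be very reactive, with frontier orbitals high in energy and large coefficients on its two end carbons. The step drawn here, read from left to right, is a 1,3-dipolar cycloaddition of an azomethine ylide to an alkyne. Partner A is `[CH2:2]=[N+:4]([CH2-:9])C`, which bears C2, N4 and C9, and partner B is `[CH:8]#[C:5]Cc1ncco1`, which bears C5 and C8.

Read the drawing with me before we go on. In partner A, N4 carries a methyl group and stands between the two methylene ends, C2 and C9. In partner B, C8 is the terminal alkyne carbon and C5 is the internal one, which bears a methylene link to an oxazole ring. Two bonds form, C2-C8 and C9-C5, and the product holds a five-membered ring made of N4, C2, C8, C5 and C9.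

Now let us follow the reasoning further, one guess at a time. Partner B was expected to be essentially unactivated, because the saturated spacer should pass on only a mild inductive pull from the oxazole. The forecaster concluded that the climb from the complex of the two partners should be low but clearly present.

The lengths came next. The forecaster judged the two methylene ends of partner A to be electronically equivalent. Any difference between the forming bonds should then come from the alkyne alone. C8 should be the more open carbon and should carry the larger coefficient. The forecaster reasoned that C2-C8 should therefore form slightly ahead of C9-C5 and be the shorter of the two at the transition state.

Last came the place of the transition state on the path. Two new sigma bonds and a ring should release a great deal of energy. With a low barrier as well, the transition state should come early.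

Let us turn to the calculation. Energies are given in electronic energy with zero-point energy at ωB97M-V/def2-TZVP//B3LYP-D3(BJ)/def2-SVP in the gas phase and a barrier is counted from the complex of the two partners, unless something else is named. The step as a whole comes out with a reaction energy of -78.3 kcal/mol between the minima at the two ends of the path, in electronic energy with zero-point energy at ωB97M-V/def2-TZVP//B3LYP-D3(BJ)/def2-SVP in the gas phase. How high, then, is the barrier? The barrier in electronic energy with zero-point energy above the complex of the two partners in the gas phase, always with the saddle point and the minima on both sides as optimised at B3LYP-D3(BJ)/def2-SVP, comes to 3.4 kcal/mol at B3LYP-D3(BJ)/def2-SVP, 3.7 kcal/mol at B3LYP/6-31G(d), 2.7 kcal/mol at B3LYP-D3(BJ)/6-31G(d), 2.1 kcal/mol at PBE0-D3(BJ)/def2-SVP and 4.5 kcal/mol at ωB97M-V/def2-TZVP. The blind forecast of 11.0 kcal/mol for the barrier in electronic energy with zero-point energy above the complex of the two partners at ωB97M-V/def2-TZVP//B3LYP-D3(BJ)/def2-SVP in the gas phase was 6.5 kcal/mol too high.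

Now take the two forming bonds at the saddle point, beginning with the terminal alkyne carbon. The optimised structure has a C2-C8 distance of 2.53 Å at the transition state. The forecast of 2.20 Å for C2-C8 was 0.33 Å too short. In the product, the same pair of atoms stands at a C2-C8 distance of 1.50 Å at the product end of the path.

Turning to the internal alkyne carbon, the saddle point shows a C9-C5 distance of 2.54 Å at the transition state. The forecast of 2.32 Å for C9-C5 was 0.22 Å too short. The path carries this pair on to a C9-C5 distance of 1.51 Å at the product end of the path. Put side by side, C2-C8 at the transition state, 2.53 Å, and C9-C5, 2.54 Å, are about the same.

How far along the path do these bonds stand at the saddle point? Distances give us one view, and bond orders give us another. Bond orders are Wiberg bond orders in the IAO basis and charges are IAO charges, at B3LYP-D3(BJ)/def2-SVP. The forming bonds carry a C2-C8 bond order of 0.20 at the transition state and a C9-C5 bond order of 0.19. Within partner A, the bonds to nitrogen show a C2-N4 bond order of 1.36 and an N4-C9 bond order of 1.35. Within partner B, the alkyne has a C8-C5 bond order of 2.67.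

Now follow the whole path. Along the path the bonds change in one stage, and along the path C2-C8 and C9-C5 change together. C2-C8 has made 18% of its change in bond order at the transition state, and C9-C5 has made 17% of its change in bond order. C2-C8 and C9-C5 are about equally far along at the transition state. On average the two forming bonds stand at 17% of their change in bond order at the transition state. The blind forecast that the transition state would be early holds: the transition state is early.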